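`[CH:7]#[N+:9][O-:6].C[C:5](C)=[N:3]C(F)(F)F>>C[C:5]1(C)[O:6][N:9]=[CH:7][N:3]1C(F)(F)F`

`FC(F)(F)[C:7]#[N+:9][O-:6].C[C:5](C)=[N:3]C(F)(F)F>>C[C:5]1(C)[O:6][N:9]=[C:7](C(F)(F)F)[N:3]1C(F)(F)F`

The two reactions shown share their class: either one, taken from left to right as drawn, is a 1,3-dipolar cycloaddition of a nitrile oxide to an imine.

The hydrogen member and the trifluoromethyl member share one imine on the left-hand side: C5 carries two methyl groups and is doubly bonded to N3, which bears a trifluoromethyl group of its own. Beside the imine stands a nitrile oxide, with C7 triply bonded to N9 and N9 bonded to O6, a positive formal charge on N9 and a negative one on O6. The right-hand side of each reaction holds a single molecule, a five-membered ring that runs C5, O6, N9, C7, N3 and back to C5. Two bonds are new there, C7-N3 and O6-C5, and they close the ring. C7-N9, triple on the left-hand side, is double on the right-hand side. N3-C5 drops to a single bond. The two formal charges are gone.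

The one group that is changed stands on C7: a hydrogen atom in the hydrogen member, a trifluoromethyl group in the trifluoromethyl member. On the left-hand side it sits directly on C7, the carbon of the nitrile oxide, an atom whose bonds change. On the right-hand side it sits on the same atom, the ring carbon between N9 and N3.

Neither kind of energy has structures of its own: structures and harmonic frequencies are those of B3LYP-D3(BJ)/def2-SVP; the reaction energies compared come from the single level B3LYP-D3(BJ)/def2-SVP, for the gas phase; a reaction energy is, for both members, the difference between the separate, relaxed molecules of the two sides, left-hand side subtracted from right-hand side; a difference of 1.0 kcal/mol or less is too close to call; above that, the lower reaction energy is the more negative or less positive one; free energy is meant at 298.15 K, with each molecule as an ideal gas at 1 atm; where two molecules become one, the free motion of two is traded for vibration in one, and the entropy so lost puts the reaction energy in free energy above the electronic one.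

In electronic energy the hydrogen member shows a reaction energy of -40.2 kcal/mol, the trifluoromethyl member one of -41.6 kcal/mol: the trifluoromethyl member is lower in reaction energy by 1.4 kcal/mol.

The hydrogen member's reaction energy in free energy amounts to -23.1 kcal/mol, the trifluoromethyl member's to -22.2 kcal/mol; with a difference of 0.9 kcal/mol no lower member is named.

The trifluoromethyl member's reaction energy less the hydrogen member's equals the energy of an exchange on paper, in which the trifluoromethyl member's reaction runs forwards and the hydrogen member's backwards.

From electronic energy to free energy, +17.1 kcal/mol is the shift of the hydrogen member's reaction energy and +19.4 kcal/mol that of the trifluoromethyl member's; the difference was -1.4 kcal/mol and becomes +0.9 kcal/mol: a change of 2.3 kcal/mol.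

For this class the count runs over 81 pairs, which draw on 67 reactions: signs aside, the median is 17.3 kcal/mol for a reaction energy's shift and 0.8 kcal/mol for a difference's change, and 1.7 kcal/mol bounds the change in eight pairs out of ten; of 67 pairs with a lower member in electronic energy, that member is still the lower in free energy in 58, the other one in none, and the call is too close in 9; the pairs counted for the class include this pair.

If a further pair from the class is to be judged, the difference in electronic energy serves as the estimate in free energy, to within 1.7 kcal/mol eight times out of ten; the lower member stays the lower in 58 of 67 pairs that can be ranked; for a single reaction energy the median shift is 17.3 kcal/mol: at least twice a difference's 0.8 kcal/mol; what is measured is the change of the kind of energy, not the error of the harmonic treatment.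

For this pair the rule is off by 2.3 kcal/mol, a miss outside the 1.7 kcal/mol that covers eight pairs in ten; the ranking that can be given in electronic energy, with the trifluoromethyl member lower, is too close to call in free energy.

How often such an estimate holds was counted on some computed cases of the class; for further cases it may hold less often.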